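Question: for the step `C[C:9]1(O)[C:4](=O)[O:5][C:8]1(C)C>>C[C:9](O)=[C:8](C)C.O=[C:4]=[O:5]`, which bonds change, how high is the barrier, and what margin belongs on a further step of its class?

Answer: C9-C4 and C8-O5 have to break, C9-C8 rises to a double bond, and C4-O5 rises to a double bond. The steps classed with this one are steps that start from one molecule, taken from two public data sets and computed anew; they share one pattern of bonds with it: a carbon-carbon bond breaks, a carbon-oxygen bond breaks, a carbon-carbon single bond becomes a double bond and a carbon-oxygen single bond becomes a double bond. The sorting looks at the changing bonds and at which of them share an atom, at nothing beyond in the molecule; the members hold up to 9 non-hydrogen atoms.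

The reactant is a single molecule, a beta-lactone, whose ring of four atoms runs from C9 through C4, O5 and C8 back to C9. The four bonds named above are the four sides of that ring; the two that break share no atom, and the other two share none either. C4 is the carbonyl carbon of the ring and carries a doubly bonded oxygen outside it. O5 is the ring oxygen of the ester link. C9 is a quaternary carbon that bears a methyl group and a hydroxyl group. C8 is also quaternary and bears two methyl groups. None of the three ring carbons carries a hydrogen atom. The products are two separate molecules. One is the enol `C[C:8](C)=[C:9](C)O`, whose new double bond joins C9, with its hydroxyl and methyl groups, to C8, with its two methyl groups. The other is carbon dioxide, `O=[C:4]=[O:5]`, in which C4 now bears two doubly bonded oxygens, O5 among them.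

Measured from the minimum at the reactant end of the path, the two barriers share one level, B3LYP-D3(BJ)/def2-SVP, which also gave geometries and harmonic frequencies; the gas counts as ideal, 1 atm, 298.15 K; in this class one molecule passes through the saddle point. To the electronic barrier are added the changes in zero-point energy and thermal enthalpy and the entropy term, which is minus the temperature times the change in entropy. The electronic barrier of this step, 29.5 kcal/mol, becomes 26.8 kcal/mol in free energy: the correction amounts to -2.7 kcal/mol. One molecule keeps its translation and nearly all its rotation: the entropy term alone comes to -0.6 kcal/mol. Four in five of 90 counted steps of the class show a correction from -4.6 kcal/mol to -2.7 kcal/mol, median -3.5 kcal/mol; this step's correction lies at the upper end of that range. A margin of 1.1 kcal/mol around the electronic barrier less 3.5 kcal/mol took in at least four in five of these steps: keep it for a further step. Applied here the rule yields 26.0 kcal/mol, the calculation 26.8 kcal/mol; that leaves 0.8 kcal/mol, which is inside the margin.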